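In `COC(=O)[C:6]1=[C:5](c2ccoc2)[C@@H:8]2CC[C@H:1]1[C:7]2=[O:9]>>COC(=O)[C:6]1=[CH:1]CC[CH:8]=[C:5]1c1ccoc1.[C-:7]#[O+:9]`, a methyl ester group sits on C6 and a furan ring on C5, and these two alkene carbons stand next to the carbons that hold the ketone bridge, C6 beside C1 and C5 beside C8. The step drawn here, read from left to right, is a cheletropic loss of carbon monoxide from a cyclic ketone to a diene. The reactant is a bicyclic ketone. C1 and C8 are its bridgeheads, each bearing one hydrogen, and three bridges link them: the carbonyl carbon C7, the alkene pair C6 and C5, and a chain of two methylene groups. The alkene pair, the methylene chain and the bridgeheads make up a six-membered carbocycle, and C7 links C1 to C8 to close two five-membered rings. The furan ring is attached to C5 through a carbon that has no bond to the ring oxygen, and the ester is joined to C6 through its own carbonyl carbon. Two molecules stand on the product side. One is carbon monoxide, made of C7 and O9, drawn with a triple bond, a formal negative charge on C7 and a formal positive charge on O9; in the ketone, C7-O9 is drawn double. The other is the diene, a ring of the six carbons with no bridge left. Two bonds break, C8-C7 and C1-C7. No pair of atoms unbonded in the reactant is joined in the products. C8-C5 rises to a double bond, C6-C1 rises to a double bond, and C5-C6 drops to a single bond. All energies are electronic energies in the gas phase; only the level of the energy changes: the geometries are those of B3LYP-D3(BJ)/def2-SVP; each reaction energy is taken between the separate, relaxed molecules of the two sides. This step's reaction energy reads 9.9 kcal/mol at M06-2X/def2-TZVP and 11.8 kcal/mol at ωB97M-V/def2-TZVP; that is a shift of +1.9 kcal/mol. Over 454 counted steps of this class, the median shift is +1.8 kcal/mol and eight of ten fall between +1.0 kcal/mol and +2.6 kcal/mol; this step, one of those counted, lies inside that span. Given a further step of the class, its reaction energy at M06-2X/def2-TZVP plus 1.8 kcal/mol stands for the one at ωB97M-V/def2-TZVP, allowing 0.8 kcal/mol, that span's farthest reach from its median; the margin tells how well the one level can stand in for the other in this class, not how accurate either is. Worked on this step, 9.9 kcal/mol plus 1.8 kcal/mol makes 11.7 kcal/mol; at ωB97M-V/def2-TZVP the calculation gives 11.8 kcal/mol; 0.1 kcal/mol apart, inside the margin.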